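In `N#[C:2][C:7](=[O:8])[NH2:5]>>[O+:8]#[C-:7].N#[C:2][NH2:5]`, N5-C2 forms, C7-C2 breaks and C7-N5 breaks. The class of this step gathers steps that start from one molecule, drawn from a public data set and recomputed at one level, in each of which, as here, a carbon-nitrogen bond forms, a carbon-carbon bond breaks, a carbon-nitrogen bond breaks and a carbon-oxygen double bond becomes a triple bond. Membership goes by the changing bonds and by which of them share an atom, not by what else the molecule bears; the largest member has 10 non-hydrogen atoms. The reactant `N#[C:2][C:7]([NH2:5])=[O:8]` is an open-chain primary amide with five non-hydrogen atoms, uncharged as drawn, whose carbonyl carbon C7 bears a cyano group. C7 has three partners: O8 by a double bond, and N5 and C2 by single bonds; it carries no hydrogen. N5 is the amide nitrogen and bears two hydrogens. C2 is the cyano carbon, joined by a triple bond to the nitrogen at the end of the chain. N5 and C2 are both bonded to C7 in the reactant, so the new bond joins two neighbours of one carbon. At the transition state C2, C7 and N5, three of the four labelled atoms, form a three-membered ring, and O8 lies outside it. The step gives two molecules from one. New in cyanamide, `N#[C:2][NH2:5]`, is N5 on C2, with the amino group standing where C7 stood. New in carbon monoxide, `[C-:7]#[O+:8]`, is the triple bond C7-O8, with a formal negative charge on C7 and a formal positive charge on O8; C7 bears nothing else. B3LYP-D3(BJ)/def2-SVP for energies, geometries and harmonic frequencies alike, an ideal gas at 298.15 K and 1 atm; in this class one molecule passes through the saddle point, and barriers count from the minimum at the reactant end of the path. The Gibbs free energy of activation is the electronic barrier plus the changes in zero-point energy and thermal enthalpy, plus the entropy term, which is minus the temperature times the change in entropy. In free energy the barrier of this step reads 80.5 kcal/mol, in electronic energy 83.5 kcal/mol: they differ by the correction, -3.0 kcal/mol. The class is counted over 61 steps: their median correction is -2.4 kcal/mol, and four in five of them fall between -3.4 kcal/mol and -1.4 kcal/mol; the step told here lies inside that range. With only the electronic barrier of a further step in hand: take off 2.4 kcal/mol, keep 1.0 kcal/mol as margin; at least four of five counted steps lay inside. For this step the median correction gives 81.1 kcal/mol, the computed barrier 80.5 kcal/mol: a gap of 0.6 kcal/mol, inside the margin.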